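The bonds to account for in `CC(C)(C)[C:3]1=[C:7](C(=O)C(F)(F)F)[C:10](=[O:6])[C:9](=[O:4])[O:2]1>>CC(C)(C)[C:3]([C:7](C(=O)C(F)(F)F)=[C:10]=[O:6])=[O:2].[C-:9]#[O+:4]` are O2-C9 and C9-C10: both break, and no bond forms between a fresh pair of atoms.

The step drawn here, read from left to right, is a loss of carbon monoxide from a furan-2,3-dione to an alpha-oxoketene.

On the left stands one neutral molecule, a five-membered ring of four carbons and one oxygen. O2 is the ring oxygen, and its bond to the carbonyl carbon C9 is one of the two that go. C9 sits between O2 and C10 and has a double bond to O4. C10 is a ketone carbon in the ring, with O6 as its oxygen. C3 and C7 share the ring's carbon-carbon double bond. C3 bears a tert-butyl group, and C7 bears a trifluoroacetyl group.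

On the right stand two molecules, and the ring is gone. One is carbon monoxide, built from C9 and O4. C9-O4 is drawn there as a triple bond, with a formal negative charge on C9 and a formal positive charge on O4. The other is an open chain. With O2-C9 broken, O2 is attached to C3 alone, and O2-C3 rises to a double bond, which makes C3 a ketone carbon. C7-C3 drops to a single bond. With C9-C10 broken, C10-C7 rises to a double bond, and C7, C10 and O6 make up the ketene unit of the chain.

The two reaction energies told here are taken between the separate, relaxed molecules of the two sides, as the product side's energy less the reactant side's; throughout this class one molecule becomes two; a single level serves throughout, B3LYP-D3(BJ)/def2-SVP in the gas phase, for geometries and harmonic frequencies too. This step has an electronic reaction energy of 19.7 kcal/mol; with zero-point energy it stands at 15.4 kcal/mol: a correction of -4.3 kcal/mol. Zero-point energy is what vibrations hold even at absolute zero; where one molecule splits, some of its vibrations turn into translation and rotation of the two parts, which takes from the product side's zero-point energy. Across all classes, over 8,144 computed steps in which one molecule becomes two (none larger than 24 non-hydrogen atoms), the correction has a median of -3.8 kcal/mol, and four in five lie between -5.0 kcal/mol and -2.4 kcal/mol; so a step of no known class is estimated by its electronic reaction energy less 3.8 kcal/mol, with 1.4 kcal/mol as the margin. Narrowed to this class (350 counted steps) the median correction is -4.3 kcal/mol and four in five fall between -4.5 kcal/mol and -3.9 kcal/mol; this step's own correction lies inside that range. On a further step of the class the estimate of the reaction energy with zero-point energy is its electronic reaction energy less 4.3 kcal/mol, give or take 0.4 kcal/mol, as far as that range reaches from the median; the two margins come from how far the corrections scatter; the error of the level itself is in neither. Here the rule by the count of molecules yields 15.9 kcal/mol and the calculation 15.4 kcal/mol: a gap of 0.5 kcal/mol, inside that rule's margin of 1.4 kcal/mol. The class's rule on this step: 19.7 kcal/mol less 4.3 kcal/mol gives 15.4 kcal/mol, which is the computed value to the tenth; of the two the class's rule lands nearer. On the same geometries the more reliable ωB97M-V/def2-TZVP gives this step an electronic reaction energy of +11.1 kcal/mol.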